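Let us start with what the board shows. On the left stands `[CH2:5]=[N+:1]=[N-:4]`, the same in both pairs, and its partner is either `[CH2:3]=[C:9](C)[N+](=O)[O-]` or `[CH2:3]=[C:9](C)C=O`. Each partner has a double bond between a methylene end, C3, and a carbon, C9, that carries a methyl group and one further group. The three-atom chain brings its own methylene end, C5, and a terminal nitrogen, N4. As drawn, C5-C3 forms and N4-C9 forms, so a ring of five atoms closes. C3-C9 drops to a single bond, and C5-N1 drops to a single bond.

The one thing we vary is that further group on C9: a nitro group in one member, a formyl group in the other. It sits directly on a reacting atom, C9, and next to C3, the other end of the double bond.

What should that change do? The forecaster reasoned that electron density would flow from the three-atom partner into the empty orbital of the alkene. It argued that a stronger acceptor on C9 would give a lower transition state. The forecaster judged the nitro group to be the stronger acceptor of the two. The forecaster expected the nitro member to have the lower barrier. It also guessed a size for the gap between the two barriers.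

What follows is electronic energy at ωB97M-V/def2-TZVP on geometries from B3LYP-D3(BJ)/def2-SVP in the gas phase wherever nothing else is named, with each barrier counted from the separated molecules. The blind forecast that the nitro member would have the lower barrier holds: the barrier in electronic energy above the separated molecules at ωB97M-V/def2-TZVP//B3LYP-D3(BJ)/def2-SVP in the gas phase for the formyl member, 12.3 kcal/mol, is higher than that for the nitro member, 9.4 kcal/mol. As for the size of the gap, the blind forecast of 2.5 kcal/mol for the gap by which the nitro member would lie below the other, both barriers taken in electronic energy above the separated molecules at ωB97M-V/def2-TZVP//B3LYP-D3(BJ)/def2-SVP in the gas phase, came out 0.4 kcal/mol too small, which counts as a hit. Side by side, the barrier in electronic energy above the separated molecules at ωB97M-V/def2-TZVP//B3LYP-D3(BJ)/def2-SVP in the gas phase of the formyl member lies 2.9 kcal/mol above that of the nitro member.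

Now we look at each transition state. In both members the reacting atoms form a ring of five atoms, and the formyl member's is s-cis. The group we changed stands on C9, and the bond to look at next is N4-C9. N4-C9 at the transition state of the formyl member, 2.54 Å, is longer than that bond at the transition state of the nitro member, 2.48 Å.

C5-C3 is the other forming bond, and we also want to ask how far each bond has come. For that, the bond orders are of Wiberg's kind, in the IAO basis, at B3LYP-D3(BJ)/def2-SVP. The two members are about the same in the C5-C3 distance, the share of its change in bond order that C5-C3 has made and the share of its change in bond order that N4-C9 has made, all at the transition state.

Within each structure, we can compare the two forming bonds. At the transition state of the nitro member, C5-C3 is further along than N4-C9, and at the transition state of the formyl member, N4-C9 is less advanced than C5-C3. The transition state is early in both members.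

Now to where the step ends, at the ring. Here, the reaction energy in electronic energy between the separate, relaxed molecules of the two sides at ωB97M-V/def2-TZVP//B3LYP-D3(BJ)/def2-SVP in the gas phase for the nitro member, -39.2 kcal/mol, is lower than that for the formyl member, -35.4 kcal/mol.

Finally, the barrier in electronic energy above the separated molecules at B3LYP-D3(BJ)/def2-SVP in the gas phase for the formyl member, 8.1 kcal/mol, is higher than that for the nitro member, 5.6 kcal/mol.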